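In `C/[N+:6]([CH2-:7])=[CH:2]\C#N.CN(C)[CH:5]=[CH2:9]>>CN(C)[C@@H:5]1[C@H:2](C#N)[N:6](C)[CH2:7][CH2:9]1` two bonds have to be made, C2-C5 and C7-C9, and none is drawn as broken outright. The step drawn here, read from left to right, is a 1,3-dipolar cycloaddition of an azomethine ylide to an alkene.

The ylide `[CH2-:7]/[N+:6](C)=[CH:2]/C#N` has a reacting stretch three atoms long: C7, N6 and C2. C7 is a methylene end with two hydrogens and a formal negative charge. N6 carries the formal positive charge and a methyl group, and is drawn double to C2. C2 carries one hydrogen and the cyano group. C7-N6 is drawn single in the ylide and single in the product.

The alkene `[CH2:9]=[CH:5]N(C)C` brings two reacting carbons, C5 and C9, joined by a double bond. C5 carries one hydrogen and a dimethylamino group, attached through its nitrogen. C9 is a methylene end with two hydrogens. Both partners are neutral overall, the ylide through its pair of opposite formal charges.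

The labels fix the pairing: C2 bonds to C5, and C7 bonds to C9. So the carbon with the cyano group ends up joined to the carbon with the dimethylamino group, and the two methylene ends end up joined to each other. C5-C9 drops to a single bond, and so does C2-N6.

The product `CN(C)[C@H:5]1[CH2:9][CH2:7][N:6](C)[C@H:2]1C#N` is a saturated five-membered ring, a pyrrolidine, closed by the two new bonds. N6 is its one ring nitrogen, now uncharged and still bearing its methyl group. C2 and C5 are new stereocentres, each keeping its one hydrogen and its substituent, and the drawing gives both a defined configuration. The transition state of this step has the endo shape.

Electronic energies in the gas phase, barriers from the complex of the two partners; both levels on geometries from B3LYP-D3(BJ)/def2-SVP. The barriers here count from the complex to which the two molecules first bind: at B3LYP-D3(BJ)/def2-SVP it lies 7.1 kcal/mol below them, and from them the barrier would read -0.2 kcal/mol, a negative number. Keep basis-set superposition in mind: with a double-zeta basis, partners that sit close use each other's basis functions, so the complex and the saddle point both come out a few kcal/mol too low relative to the separated molecules. This step's barrier reads 6.9 kcal/mol at B3LYP-D3(BJ)/def2-SVP and 10.5 kcal/mol at ωB97M-V/def2-TZVP, a move by +3.6 kcal/mol. In its class, 308 steps computed alike, the same change comes to +1.5 kcal/mol in the median and to between +0.4 kcal/mol and +2.5 kcal/mol in eight of ten: this step lies over the upper end of that span. The barrier at B3LYP-D3(BJ)/def2-SVP with the class's median added came within 1.1 kcal/mol of the barrier at ωB97M-V/def2-TZVP in eight of ten or more of these steps: allow for as much on a next step of the class. For this step the sum is 8.4 kcal/mol and the barrier at ωB97M-V/def2-TZVP 10.5 kcal/mol: 2.1 kcal/mol apart, outside the allowance; with nothing added the two barriers lie 3.6 kcal/mol apart; this step is itself among the 308 steps counted.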